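`N#CC[C:3]#[N+:6][S-:7].CC[CH:4]=[C:1](C)C>>CC[C@H:4]1[S:7][N:6]=[C:3](CC#N)[C:1]1(C)C`

`C[C:3]#[N+:6][S-:7].CC[CH:4]=[C:1](C)C>>CC[C@@H:4]1[S:7][N:6]=[C:3](C)[C:1]1(C)C`

As drawn, from left to right, either reaction is a 1,3-dipolar cycloaddition of a nitrile sulfide to an alkene.

One change separates the two drawings: the group on C3 is cyanomethyl in the cyanomethyl member and methyl in the methyl member. That group sits directly on an atom that gains a bond. In the cyanomethyl member a methylene joins C3 to the cyano group, which puts the cyano group one carbon away from C3. Everything else is shared. Each nitrile sulfide is the chain C3, N6, S7, with a triple bond between C3 and N6, a formal plus on N6 and a formal minus on S7. The partner in both is the same alkene: C1 and C4 share the double bond, C1 carries two methyl groups, and C4 carries an ethyl group and a hydrogen. Two bonds form, C3-C1 and S7-C4. No bond breaks outright as drawn. C1-C4 drops to a single bond, and C3-N6 goes from triple to double. Each product is a five-membered ring of one sulfur, one nitrogen and three carbons. Going round it: S7, N6, C3, C1, C4, with the varied group still on C3.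

Every barrier below is an electronic energy at B3LYP-D3(BJ)/def2-SVP; a gap is called only where it is larger than 1.0 kcal/mol; each structure is the one optimised in the gas phase, and the solvent model is laid on it by a single point; for either member a barrier is the height above the separated molecules.

In the gas phase the barrier is 3.8 kcal/mol for the cyanomethyl member and 7.9 kcal/mol for the methyl member: the cyanomethyl member has the lower one, by 4.1 kcal/mol.

The barriers in a conductor-like polarizable continuum model of acetonitrile are 6.7 kcal/mol for the cyanomethyl member and 11.3 kcal/mol for the methyl member: the cyanomethyl member has the lower one, by 4.6 kcal/mol.

The cyanomethyl member's barrier moves by +2.9 kcal/mol from the gas phase to the conductor-like model of acetonitrile, the methyl member's by +3.4 kcal/mol; taken as the methyl member's barrier less the cyanomethyl member's, the gap is +4.1 kcal/mol in the gas phase and +4.6 kcal/mol in the conductor-like model of acetonitrile, a move of 0.5 kcal/mol.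

Taking the counted pairs of the class together, 522 pairs of 364 reactions, the median size of a barrier's move is 2.9 kcal/mol, that of a gap's move 0.6 kcal/mol; 1.2 kcal/mol or less holds for eight of ten gaps; 284 of the pairs have a gap that is called in the gas phase: in the conductor-like model of acetonitrile the order is kept in 235 of these, turned round in 1 and too close to call in 48; this pair is among those counted.

Where a further pair of the class comes in, what the gap is in the gas phase serves as the estimate in the conductor-like model of acetonitrile, and 1.2 kcal/mol is what eight of ten keep within; against a gap's 0.6 kcal/mol, a barrier's own median move is 2.9 kcal/mol: twice as much or more; the 1.2 kcal/mol comes from the spread of the gaps' moves and holds nothing of the error of the continuum model.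

For this pair the gap's move is 0.5 kcal/mol: within the 1.2 kcal/mol of eight in ten; the cyanomethyl member has the lower barrier in the gas phase and in the conductor-like model of acetonitrile alike: the order holds.

How often such an estimate holds was counted on some computed cases of the class; for further cases it may hold less often.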